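The case is this amide: `[NH:2](c1cc(=O)[nH]c2c1cccc2)[C@@H]1[CH2:6][N:8]([CH2:7]C1)[C:3](=[O:4])[c:1]1[cH:5]nn(c1Cl)C`. From the methyl group on a pyrazole nitrogen, the path runs past the ring carbon bearing chlorine to C1, which carries the carbonyl carbon C3 and its oxygen O4. C3 is bonded to N8, the nitrogen of a pyrrolidine ring, and C6 and C7 are the ring carbons on either side of N8. Beyond C6 stands the ring carbon carrying an amino nitrogen, which holds H2 and a quinolinone. The moving part is the bond C3-N8. What happens here is a turn about the bond from carbon to nitrogen in a tertiary amide. A blind forecast preceded the calculation. Both geometries and energies were computed with a neural network potential named OrbMol v2.

The forecaster saw the kind of step, the drawing and a short note on the start, and no number. It began from the lone pair on N8 feeding into the carbonyl, a sharing that rotation had to break and that a ring nitrogen holds well, which argued for a fairly solid barrier, though the gas phase offered no polar surroundings to support the polarised ground state. It then took more off the barrier, as the electron-rich pyrazole competed with N8 in donating to the carbonyl, and the chlorine beside C1 crowded the amide with strain partly relieved at the saddle point. There it pictured the lone pair leaving the pi system, with N8 pyramidalising and the axis stretching. The rotamers differed only in whether C6 or C7 lay on the oxygen side, and with the amino-quinolinone group next to C6 it judged the gap small. At the start H2 could reach weakly toward O4, a small electrostatic benefit lost at the end, though dispersion contact with the pyrazole might partly compensate. It therefore placed the end slightly above the start.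

Barriers start from the starting minimum, in gas-phase electronic energy, unless noted. The calculation finds a saddle point 12.1 kcal/mol above the start in electronic energy and a free energy barrier of 12.2 kcal/mol at 298 K and one atmosphere (low modes after Grimme). A single starting conformer underlies the barrier. For the forecast, on the barrier in electronic energy the forecaster gave 14.5 kcal/mol, which is 2.4 kcal/mol too high. The second minimum sits 1.7 kcal/mol above the first in electronic energy, and in free energy at 298 K the end lies at 1.0 kcal/mol against the start. The barrier then stands at 10.4 kcal/mol in electronic energy for the reverse step. The forecast of 0.6 kcal/mol for the end minus the start in electronic energy ended up 1.1 kcal/mol too low. OrbMol v2 was built to copy ωB97M-V in def2-TZVPD.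

At the start C6 stands on the side of O4, and at the end C7 does. The torsion O4-C3-N8-C7 is about 140° at the start, 59° at the saddle point and about -5° at the end, and the dihedral angle O4-C3-N8-C6 passes from about 5° through -64° in the transition state to about -160°. At the saddle point C6 and C7 straddle the carbonyl plane and lean toward O4. C3-N8 is 1.37 Å at the start, 1.43 Å at the saddle and 1.36 Å at the end, and the forecast of 1.45 Å for the axis at the transition state turned out 0.02 Å too long. At the start the total of the bond angles around N8 is 346°, at the transition state about 335°, at the end 356°. Only one of the two paths over the top was calculated. C3-O4 moves from 1.23 Å through 1.22 Å in the transition state to 1.22 Å, and at the saddle point C3-C1 is 1.46 Å; it is 1.48 Å at the start and 1.48 Å at the end. H2···O4 passes from 2.2 Å through 2.1 Å at the transition state to 3.7 Å. The group joined through C1-C3 turns as well: at the saddle point the twist about C1-C3 (zero when flat) comes to about 0°; it is about 30° at the start and about 40° at the end.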